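The reactant `C[C:9]1=[C:6](C)[C:1](N)=[N:4]C1` is a five-membered ring built from one nitrogen and four carbons. C1 carries an amino group and is doubly bonded to the ring nitrogen N4. Next to C1 stands C6, which bears a methyl group and is doubly bonded to C9, itself methyl-substituted. A methylene group links C9 back to N4 and closes the ring. In the product `CC1=C(N)N2C[C@@]12C` the atoms are those of the reactant, connected in another way. With labels, the step is `C[C:6]1=[C:9](C)C[N:4]=[C:1]1N>>C[C:6]1=[C:1](N)[N:4]2C[C@:9]21C`. The bond C9-N4 forms across the ring. N4, the methylene carbon and C9 then make up a three-membered ring, and C1, C6, C9 and N4 make up a four-membered ring that shares the new bond with it. The double bonds move as well. C6-C9 drops to a single bond, C1-C6 rises to a double bond, and C1-N4 drops to a single bond. The amino group stays on C1 and the two methyl groups stay on C6 and C9; C9 becomes a stereocentre with four different neighbours.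

Two questions are open once the structures have been read. How high is the barrier of this ring closure, and what does the product cost relative to the reactant? A third question concerns the number itself: by how much does it differ when the energy is evaluated at other levels on the same optimised structures? For all that comes next, the level is B3LYP-D3(BJ)/def2-SVP in the gas phase and the energies are given in electronic energy, unless something else is named; a barrier is counted from the minimum at the reactant end of the path. The optimised saddle point gives a 77.9 kcal/mol barrier in electronic energy above the minimum at the reactant end of the path at B3LYP-D3(BJ)/def2-SVP in the gas phase. Between reactant and bicyclic product the calculation finds a 59.9 kcal/mol reaction energy in electronic energy between the minima at the two ends of the path at B3LYP-D3(BJ)/def2-SVP in the gas phase.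

The single points come next, beginning with the level that keeps the basis set of the geometry. There the same step has a 77.2 kcal/mol barrier in electronic energy above the minimum at the reactant end of the path at B3LYP/def2-SVP//B3LYP-D3(BJ)/def2-SVP in the gas phase, and set against B3LYP-D3(BJ)/def2-SVP, B3LYP/def2-SVP//B3LYP-D3(BJ)/def2-SVP moves the barrier, counted from the minimum at the reactant end of the path, by 0.8 kcal/mol, which counts as about the same, both in electronic energy in the gas phase. The product end comes out as a 58.7 kcal/mol reaction energy in electronic energy between the minima at the two ends of the path at B3LYP/def2-SVP//B3LYP-D3(BJ)/def2-SVP in the gas phase. The remaining level changes both the density functional and the basis set. Its result is a 78.0 kcal/mol barrier in electronic energy above the minimum at the reactant end of the path at M06-2X/def2-TZVP//B3LYP-D3(BJ)/def2-SVP in the gas phase, along with a 55.2 kcal/mol reaction energy in electronic energy between the minima at the two ends of the path at M06-2X/def2-TZVP//B3LYP-D3(BJ)/def2-SVP in the gas phase. As for the difference in the barrier, set against B3LYP-D3(BJ)/def2-SVP, M06-2X/def2-TZVP//B3LYP-D3(BJ)/def2-SVP moves the barrier, counted from the minimum at the reactant end of the path, by 0.1 kcal/mol, which counts as about the same, both in electronic energy in the gas phase.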